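`CC(C)[C@]1(C)C[C@H:5]2[CH:9]=[CH:2][C@@H:6]1[C:8](=O)[O:7]2`

Which groups sit on the reacting atoms as drawn? C5 bears a hydrogen, the ring oxygen O7 and a methylene group; C6 bears a hydrogen, the carbonyl carbon C8 and a ring carbon that carries a methyl and an isopropyl group. The step as drawn is `CC(C)[C@]1(C)C[C@H:5]2[CH:9]=[CH:2][C@@H:6]1[C:8](=O)[O:7]2>>O=[C:8]=[O:7].CC(C)[C@]1(C)C[CH:5]=[CH:9][CH:2]=[CH:6]1`. The step drawn here, read from left to right, is a retro-Diels-Alder loss of carbon dioxide from the bicyclic adduct of a 2-pyrone and an alkene.

What is each molecule? On the left stands one bicyclic lactone with C5 and C6 as its bridgeheads. Three bridges join these two atoms: the alkene carbons C9 and C2, the lactone atoms O7 and C8, and the methylene group with its neighbour bearing the methyl and isopropyl groups. On the right stand two molecules. One is carbon dioxide, built from C8, O7 and the carbonyl oxygen. The other is a cyclohexadiene, whose ring holds six carbons.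

Which bonds change? Two bonds break, C6-C8 and C5-O7. C6-C2 and C9-C5 each rise to a double bond, while C2-C9 drops to a single bond. In the carbon dioxide, O7-C8 rises to a double bond. The diene of the product has C5 and C6 as its end carbons.

By reaction energy is meant the difference between the separate, relaxed molecules of the two sides; one set of geometries, optimised at B3LYP-D3(BJ)/def2-SVP, serves both levels; the comparison is of electronic energies in the gas phase. The reaction energy of this step is -2.3 kcal/mol at M06-2X/def2-TZVP, -0.9 kcal/mol at ωB97M-V/def2-TZVP: a shift of +1.4 kcal/mol. In this class, with 384 steps counted, the shift has a median of +1.8 kcal/mol, eight of ten from +1.4 kcal/mol to +2.4 kcal/mol; this step, one of those counted, lies at the lower end of that span. As to a further step of the class, add 1.8 kcal/mol to its reaction energy at M06-2X/def2-TZVP to estimate the one at ωB97M-V/def2-TZVP, with a margin of 0.6 kcal/mol, as far as that span reaches from the median; what the margin covers is the shift's spread among the counted steps, not the error of either level. Applied to this step, the rule turns -2.3 kcal/mol into -0.5 kcal/mol (plus 1.8 kcal/mol); the calculation at ωB97M-V/def2-TZVP has -0.9 kcal/mol; 0.4 kcal/mol apart, inside the margin.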